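`[CH:1]#[N+:6][CH2-:2].c1ccc(CC[C:8]#[CH:7])cc1>>c1ccc(CC[C:8]2=[CH:7][CH2:2][N:6]=[CH:1]2)cc1`

`[CH:1]#[N+:6][CH2-:2].CCOC[C:8]#[CH:7]>>CCOC[C:8]1=[CH:7][CH2:2][N:6]=[CH:1]1`

One class holds both reactions shown: taken from left to right as drawn, either one is a 1,3-dipolar cycloaddition of a nitrile ylide to an alkyne.

The benzyl member and the ethoxy member start from the same nitrile ylide, with C1, N6 and C2 in a row, and in both it meets a terminal alkyne: C7 is the open end, carrying its hydrogen, and C8 is the inner end, carrying the side chain. On the left of each arrow stand two separate molecules; on the right stands one. That product is a ring of five atoms, C1, N6, C2, C7 and C8, with nitrogen as its one heteroatom. The right-hand side has two bonds that the left-hand side lacks: C1-C8 forms and C2-C7 forms. No bond is gone altogether. C8-C7 is a triple bond on the left and a double bond on the right, and C1-N6 is drawn the same way. The formal plus on N6 and the formal minus on C2 of the ylide are absent from the product. The one change between the reactions is the group on the methylene carbon attached to C8: the benzyl member has a benzyl group there, the ethoxy member an ethoxy group, bound through its oxygen. On either side of the arrow that group sits one carbon away from C8, an atom whose bonds change.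

The same structures, those optimised in the gas phase, are used in both media; for both members the reaction energy is taken between the separate, relaxed molecules of the two sides, right-hand side less left-hand side; a difference of 1.0 kcal/mol or less is too close to call; above that, the lower reaction energy is the more negative or less positive one; what is compared throughout is the electronic reaction energy at B3LYP-D3(BJ)/def2-SVP.

The reaction energies in the gas phase are -92.8 kcal/mol (the benzyl member) and -93.8 kcal/mol (the ethoxy member): too close to call, the difference being 1.0 kcal/mol.

The benzyl member's reaction energy in a conductor-like polarizable continuum model of toluene amounts to -91.9 kcal/mol, the ethoxy member's to -93.1 kcal/mol; the two differ by 1.2 kcal/mol, with the ethoxy member the lower.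

The ethoxy member's reaction energy less the benzyl member's equals the energy of an exchange on paper, in which the ethoxy member's reaction runs forwards and the benzyl member's backwards.

The step from the gas phase to the conductor-like model of toluene changes the reaction energy of the benzyl member by +0.9 kcal/mol and that of the ethoxy member by +0.7 kcal/mol; the difference between the two changes by 0.2 kcal/mol, from -1.0 kcal/mol to -1.2 kcal/mol.

For 175 pairs from 187 reactions of the class, a reaction energy shifts by 0.6 kcal/mol in the median, a difference by 0.2 kcal/mol (sizes only); eight in ten differences change by 0.3 kcal/mol at most; a lower member is named in the gas phase in 99 pairs; in the conductor-like model of toluene that member stays lower in 93, gives way in none, and the call is too close in 6; this pair was itself counted.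

If a further pair from the class is to be judged, the difference in the gas phase is kept as the estimate in the conductor-like model of toluene, with 0.3 kcal/mol either way covering eight cases out of ten; of the 99 ranked pairs the ranking survives in 93; one reaction energy alone shifts by 0.6 kcal/mol in the median, at least double the 0.2 kcal/mol of a difference; the counts compare one setting with the other and give no verdict on the continuum model.

The rule, applied to this pair, misses by 0.2 kcal/mol, within the 0.3 kcal/mol allowed; in the gas phase no lower member can be named, while in the conductor-like model of toluene the ethoxy member lies lower.

How often such an estimate holds was counted on some computed cases of the class; for further cases it may hold less often.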